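The ketene `CS[CH:3]=[C:7]=O` carries a methylthio group on C3, and C3 is double-bonded to C7, the carbon that also holds the ketene oxygen. In the partner `COC(=O)OC[CH:9]=[O:1]`, C9 is the aldehyde carbon, double-bonded to O1 and attached to a methylene group that bears the carbonate. The reaction joins these two molecules: `CS[CH:3]=[C:7]=O.COC(=O)OC[CH:9]=[O:1]>>COC(=O)OC[C@@H:9]1[C@@H:3](SC)[C:7](=O)[O:1]1`. Two new bonds are needed to join them. C3-C9 forms between the carbon bearing sulfur and the aldehyde carbon, and C7-O1 forms between the central ketene carbon and the aldehyde oxygen. C3-C7 drops to a single bond, and C9-O1 drops to a single bond as well. The product ring holds four atoms: it is a lactone with the methylthio group on one ring carbon and the carbonate-bearing methylene group on the neighbouring ring carbon. Both paths make exactly these bonds from the same starting molecules. They part only in the configuration at C3 relative to C9, and they go by the names of their products: the trans lactone path leads to `COC(=O)OC[C@H]1OC(=O)[C@@H]1SC`, the cis lactone path to `COC(=O)OC[C@H]1OC(=O)[C@H]1SC`.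

What would the structures alone lead one to expect of this fork? The forecaster pictured the two molecules meeting roughly at right angles. The methylthio group would then stay clear of the aldehyde when it lay anti to the aldehyde's own substituent, and that arrangement should give a cis relationship on closing the ring. The forecaster reasoned that the methylthio group would stabilise positive character developing at C3 and would favour the geometry least twisted out of conjugation, and that this geometry would again lead to the cis lactone. The carbonate-bearing methylene group was thought to pay a small penalty in the cis transition state. The forecaster expected that the cis lactone path would have the lower barrier.

Energies are given in electronic energy at ωB97M-V/def2-TZVP//B3LYP-D3(BJ)/def2-SVP in the gas phase, unless something else is named, and a barrier is counted from the separated molecules. The blind forecast that the cis lactone path would have the lower barrier does not hold: the barrier in electronic energy above the separated molecules at ωB97M-V/def2-TZVP//B3LYP-D3(BJ)/def2-SVP in the gas phase on the trans lactone path, 22.6 kcal/mol, and that on the cis lactone path, 23.4 kcal/mol, are about the same.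

Next come the saddle points themselves, one at a time. The bond orders are of Wiberg's kind, in the IAO basis and the charges are IAO charges, at B3LYP-D3(BJ)/def2-SVP. The transition state is early in both paths. The optimised structure has C3-C9 at 2.47 Å and C7-O1 at 1.69 Å at the transition state of the trans lactone path. At the transition state of the trans lactone path, C7-O1 is further along than C3-C9. The other saddle point differs in both distances: C3-C9 at the transition state of the cis lactone path, 2.37 Å, is shorter than that bond at the transition state of the trans lactone path, 2.47 Å, while C7-O1 at the transition state of the cis lactone path, 1.81 Å, is longer than that bond at the transition state of the trans lactone path, 1.69 Å.

With both structures in hand, their heights can be set side by side. The barrier in electronic energy above the separated molecules at ωB97M-V/def2-TZVP//B3LYP-D3(BJ)/def2-SVP in the gas phase of the cis lactone path and that of the trans lactone path lie 0.8 kcal/mol apart, which counts as about the same. The trans lactone path and the cis lactone path lie too close to name a winner.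

What do the reacting atoms carry at the two saddle points? At the aldehyde end, the charge on O1 at the transition state of the cis lactone path, -0.39 e, is more negative than that at the transition state of the trans lactone path, -0.32 e, and the charge on C9 at the transition state of the trans lactone path, 0.17 e, is more negative than that at the transition state of the cis lactone path, 0.20 e. The ketene atoms come next: the charge on C3 at the transition state of the trans lactone path, -0.45 e, is more negative than that at the transition state of the cis lactone path, -0.42 e, and the charge on C7 at the transition state of the trans lactone path, 0.42 e, and that at the transition state of the cis lactone path, 0.43 e, are about the same. The forecaster was wrong to expect positive character at C3, the ketene's nucleophilic carbon, which is negative at both saddle points.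

Beyond the saddle points lie the two lactones. The reaction energy in electronic energy between the separate, relaxed molecules of the two sides at ωB97M-V/def2-TZVP//B3LYP-D3(BJ)/def2-SVP in the gas phase on the cis lactone path, -32.0 kcal/mol, is higher than that on the trans lactone path, -33.4 kcal/mol. For the barriers, one further pair of values remains. The barrier in electronic energy above the separated molecules at B3LYP-D3(BJ)/def2-SVP in the gas phase on the trans lactone path, 14.7 kcal/mol, and that on the cis lactone path, 15.5 kcal/mol, are about the same.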